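How high is the barrier of this step, and how long are the two changing bonds at its transition state?

Let us begin with what the forecaster could see, and what it could not. It saw the drawn structures and the list of bonds that change, and it saw no number from the calculation.

Here is the reaction as drawn: `CCOC(=O)c1c2cccccc-2c(C(=O)OCC)[c:1]1[O-:8].C=C[CH2:9][Br:7]>>C=C[CH2:9][O:8][c:1]1c(C(=O)OCC)c2cccccc-2c1C(=O)OCC.[Br-:7]`. C1 bears O8, which carries the negative charge. C1 sits in a five-membered ring fused to a seven-membered ring, and both of its ring neighbours bear an ester group. In the allyl bromide, C9 is a methylene carbon bonded to Br7 and to one end of a carbon-carbon double bond. O8-C9 forms and C9-Br7 breaks.

In kind, the step is a substitution of halide by an aryloxide.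

From these structures the forecaster reasoned that the charge on O8 would spread over the ring carbons, the two ester groups and the seven-membered ring. It expected a weak oxygen nucleophile, much poorer than a simple aryloxide. The forecaster also assumed that the ester groups would add to the barrier through contacts with the allyl bromide. The double bond next to C9 should work the other way and stabilise the transition state. The forecaster judged that the delocalisation on the oxygen would weigh heavier than this help, and that the barrier would lie above that of a simple aryloxide. The forecaster reasoned that a weak nucleophile would make the step release less energy, and it expected a somewhat later transition state. C9-Br7 should then be stretched beyond its length in the reactant, and O8-C9 should stay longer than in the product.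

Now to the calculation. The structures and energies come from a neural network potential named OrbMol v2. Barriers start from the complex of both partners, as gas-phase electronic energy, if nothing else is said.

How high is the climb? This step has a barrier that comes to 17.4 kcal/mol. The blind forecast of 17.0 kcal/mol for the barrier proved 0.4 kcal/mol too low. The barrier belongs to one initial conformer.

Next comes the bonding at the saddle point. GFN2-xTB provided charges and Wiberg bond orders. The calculation shows an O8-C9 bond order of 0.33 in the transition structure, a C9-Br7 bond order of 0.39 and a C1-O8 bond order of 1.42. The substrate has given up charge at the saddle point, and the allyl bromide has taken up charge at the transition state.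

Now the lengths. The new bond is O8-C9. The optimised structures give an O8-C9 distance of 1.46 Å at the end of the path and an O8-C9 distance of 1.96 Å at the transition state. The guess of 2.03 Å for O8-C9 was 0.07 Å too long.

The bond that breaks is C9-Br7. Here the computation shows C9-Br7 measuring 1.98 Å at the reactant end and a C9-Br7 distance of 2.59 Å at the saddle point. The forecast of 2.38 Å for C9-Br7 lay 0.21 Å too short. The potential mimics ωB97M-V in def2-TZVPD.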